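`C[Si](C)(C)c1cnc[c:7]([N:8]=[N+:4]=[N-:3])[n:1]1`

One bond has to be made here, N1-N3, and the drawing breaks none. That is all a synthetic chemist sees at a glance, so the structures deserve a careful read. The step as drawn is `C[Si](C)(C)c1cnc[c:7]([N:8]=[N+:4]=[N-:3])[n:1]1>>C[Si](C)(C)c1cnc[c:7]2[n:8][n:4][n:3][n:1]12`. As drawn, from left to right, this step is an azide-tetrazole ring closure.

Start with the left side. The core is a six-membered ring of four carbons and two nitrogens, with the nitrogens opposite each other. One ring carbon carries a trimethylsilyl group, and that carbon is bonded to N1. The carbon on the other side of N1 is C7, and C7 carries the azide chain. The chain runs N8, N4, N3: N8 is bonded to C7, N4 in the middle bears the formal plus charge, and N3 at the free end bears the formal minus charge. N1 has no formal charge. Linking N3 back to N1 closes a ring.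

The product keeps the six-membered ring and the trimethylsilyl group, and a five-membered ring now shares an edge with it. That new ring runs C7, N8, N4, N3, N1 and back to C7. Neither formal charge remains in the drawing on the right. What I want from the calculation is the height of the barrier and the place of the transition state.

Two conventions come next. The bond orders are of Wiberg's kind, in the IAO basis and the charges are IAO charges. What follows is electronic energy at B3LYP-D3(BJ)/def2-SVP in the gas phase, with each barrier counted from the minimum at the reactant end of the path, wherever nothing else is named. The path has a single stage.

The atoms to watch are N1 and N3. 26% into the stretch of the path in which the bonds change, the electronic energy at B3LYP-D3(BJ)/def2-SVP in the gas phase stands at 17.4 kcal/mol above the minimum at the reactant end of the path; N1-N3 is 2.22 Å long (bond order 0.24).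

Where does the transition state lie? 45% of the stretch of the path in which the bonds change lies before the transition state.

How high is the barrier there? The calculation gives a barrier that comes to 18.7 kcal/mol above the minimum at the reactant end of the path, in electronic energy at B3LYP-D3(BJ)/def2-SVP in the gas phase. Beside it stands a barrier that comes to 18.9 kcal/mol above the minimum at the reactant end of the path, in electronic energy at ωB97M-V/def2-TZVP//B3LYP-D3(BJ)/def2-SVP in the gas phase.

How far has the forming bond come at that point, and does that make the transition state early or late? Early or late is judged here by the bond order: the forming bond has come 34% of its way at the transition state (early under 40%, late over 60%), which makes it early; the place on the way, in per cent of the stretch, is a second measure.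

And where along the stretch does N1-N3 reach the middle of its change? N1-N3 reaches half of its change at 61% of the stretch of the path in which the bonds change.

Now N1 and N3 once more. 76% into the stretch of the path in which the bonds change, the electronic energy at B3LYP-D3(BJ)/def2-SVP in the gas phase stands at 12.7 kcal/mol above the minimum at the reactant end of the path; N1-N3 is 1.67 Å long (bond order 0.84). The point at 76% of that stretch is not the path's end: its energy stands 15.8 kcal/mol above the minimum at the product end of the path. The step comes out with a reaction energy of -3.1 kcal/mol between the minima at the two ends of the path, in electronic energy at B3LYP-D3(BJ)/def2-SVP in the gas phase.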